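In `O=c1o[c:7](-c2ccccc2)[cH:9][cH:8][cH:4]1`, C7 carries the phenyl group and is bonded to the ring oxygen, while C4 stands next to the ring carbonyl carbon; C9 and C8 link these two atoms along the other side of the ring. In `CS[C:2]#[CH:6]`, C2 carries the methylsulfanyl group and C6 carries a hydrogen. The reaction as drawn is `O=c1o[c:7](-c2ccccc2)[cH:9][cH:8][cH:4]1.CS[C:2]#[CH:6]>>CS[C:2]1=[CH:6][C@@:7]2(c3ccccc3)OC(=O)[C@@H:4]1[CH:8]=[CH:9]2`. As drawn, from left to right, this step is a Diels-Alder reaction of a 2-pyrone with an alkyne. The two new bonds are C4-C2 and C7-C6. In the product as drawn, C8-C9 rises to a double bond, C4-C8 and C7-C9 drop to single bonds, C2 and C6 stay joined, now by a double bond, and the ring oxygen and the carbonyl carbon remain as a link between C7 and C4. One saddle point separates these two ends of the path. How high is it? Which number deserves the name of the barrier, once the bare electronic energy gives way to other kinds of energy? And where does the step end? The level is ωB97M-V/def2-TZVP//B3LYP-D3(BJ)/def2-SVP in the gas phase and the energies are given in electronic energy, unless something else is named; a barrier is counted from the separated molecules. The calculation gives this saddle point a 23.5 kcal/mol barrier in electronic energy above the separated molecules at ωB97M-V/def2-TZVP//B3LYP-D3(BJ)/def2-SVP in the gas phase. The first correction, zero-point energy, brings a 24.1 kcal/mol barrier in electronic energy with zero-point energy above the separated molecules at ωB97M-V/def2-TZVP//B3LYP-D3(BJ)/def2-SVP in the gas phase. The next kind of energy yields a 23.6 kcal/mol barrier in enthalpy above the separated molecules at ωB97M-V/def2-TZVP//B3LYP-D3(BJ)/def2-SVP in the gas phase. The step then has a 37.9 kcal/mol barrier in free energy (harmonic, 1 atm) above the separated molecules at ωB97M-V/def2-TZVP//B3LYP-D3(BJ)/def2-SVP in the gas phase. The treatment of low modes after Grimme places the entropy of each vibration between that of a harmonic oscillator and that of a free rotor, the softer the vibration the closer to the rotor, and it leaves zero-point energy and enthalpy harmonic. With this treatment, the saddle point has a 38.3 kcal/mol barrier in free energy (low modes after Grimme, 1 atm) above the separated molecules at ωB97M-V/def2-TZVP//B3LYP-D3(BJ)/def2-SVP in the gas phase. A change of standard state brings a 36.0 kcal/mol barrier in free energy (harmonic, 1 M) above the separated molecules at ωB97M-V/def2-TZVP//B3LYP-D3(BJ)/def2-SVP in the gas phase and a 36.4 kcal/mol barrier in free energy (low modes after Grimme, 1 M) above the separated molecules at ωB97M-V/def2-TZVP//B3LYP-D3(BJ)/def2-SVP in the gas phase. The step has a reaction energy in electronic energy between the minima at the two ends of the path at ωB97M-V/def2-TZVP//B3LYP-D3(BJ)/def2-SVP in the gas phase that comes to -30.0 kcal/mol. The path shows a reaction energy in electronic energy between the minima at the two ends of the path at B3LYP-D3(BJ)/def2-SVP in the gas phase that comes to -23.6 kcal/mol.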